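`COC(=O)[C:5](CO)=[CH2:9].FC(F)(F)[C:2](=[O:6])[O:7][OH:3]>>COC(=O)[C@:5]1(CO)[CH2:9][O:3]1.FC(F)(F)[C:2]([OH:6])=[O:7]`

`COC(=O)[C:5](CO)=[CH2:9].C[C:2](=[O:6])[O:7][OH:3]>>COC(=O)[C@:5]1(CO)[CH2:9][O:3]1.C[C:2]([OH:6])=[O:7]`

The pair shown is made of two reactions of a single class: each time, from left to right as drawn, an epoxidation of an alkene by a peracid (the Prilezhaev reaction).

The trifluoromethyl member has a trifluoromethyl group on C2 where the methyl member has a methyl group, and that is the single change between the two drawings. On the left-hand side of each stand two molecules. One is an alkene with the double bond C9-C5: C9 is a methylene end, and C5 carries an ester group and a hydroxymethyl group. The other is the peracid, trifluoroperacetic acid in the trifluoromethyl member and peracetic acid in the methyl member, with the chain C2, O7, O3, H3 and a double bond from C2 to O6. The right-hand side also holds two molecules: an epoxide, with its three-membered ring, and a carboxylic acid, trifluoroacetic acid in the trifluoromethyl member and acetic acid in the methyl member. Three bonds are new on the right: C9-O3, C5-O3 and H3-O6. Two are gone: O3-H3 and O3-O7. C9-C5 drops to a single bond, C2-O6 drops to a single bond, and O7-C2 rises to a double bond. The changed group sits on C2 on both sides, an atom whose bonds to O6 and O7 change, and on the left O7 links C2 to O3. On the right the group is part of the acid, and the epoxide, which holds C5, C9 and O3, is the same molecule in both members.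

The reaction energies compared are electronic ones, for the gas phase; a reaction energy is, for both members, the difference between the separate, relaxed molecules of the two sides, left-hand side subtracted from right-hand side; the same structures, those optimised at B3LYP-D3(BJ)/def2-SVP, are used at both levels; lower means more negative or less positive, and a lower member is named only where the two differ by more than 1.0 kcal/mol.

The trifluoromethyl member has a reaction energy of -50.0 kcal/mol at B3LYP-D3(BJ)/def2-SVP, the methyl member one of -46.4 kcal/mol; the difference comes to 3.6 kcal/mol, and the lower value belongs to the trifluoromethyl member.

For the reaction energy at ωB97M-V/def2-TZVP the calculation returns -51.8 kcal/mol for the trifluoromethyl member and -48.4 kcal/mol for the methyl member: the trifluoromethyl member is lower in reaction energy by 3.4 kcal/mol.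

The difference, the methyl member's reaction energy less the trifluoromethyl member's, is itself a reaction energy: that of a formal exchange, the methyl member's reaction run forwards and the trifluoromethyl member's run backwards.

From B3LYP-D3(BJ)/def2-SVP to ωB97M-V/def2-TZVP, -1.8 kcal/mol is the shift of the trifluoromethyl member's reaction energy and -2.0 kcal/mol that of the methyl member's; the difference reads +3.6 kcal/mol at B3LYP-D3(BJ)/def2-SVP and +3.4 kcal/mol at ωB97M-V/def2-TZVP and so changes by 0.2 kcal/mol.

For 756 counted pairs from 492 reactions of the class, this change of level shifts a reaction energy by 1.8 kcal/mol and the difference within a pair by 0.2 kcal/mol, median sizes; in eight pairs out of ten the difference changes by at most 0.5 kcal/mol; a lower member is named at B3LYP-D3(BJ)/def2-SVP in 418 pairs; at ωB97M-V/def2-TZVP that member stays lower in 390, gives way in none, and the call is too close in 28; the pairs counted for the class include this pair.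

On a further pair from this class, estimate the difference at ωB97M-V/def2-TZVP by the one at B3LYP-D3(BJ)/def2-SVP; eight times out of ten the two lie within 0.5 kcal/mol; the lower member stays the lower in 390 of 418 pairs that can be ranked; one reaction energy alone shifts by 1.8 kcal/mol in the median, at least double the 0.2 kcal/mol of a difference; agreement between the two settings is counted; the accuracy of either level is a separate matter.

Carried over unchanged, this pair's difference would be off by 0.2 kcal/mol, within the 0.5 kcal/mol allowed; at B3LYP-D3(BJ)/def2-SVP as at ωB97M-V/def2-TZVP, the lower reaction energy belongs to the trifluoromethyl member.

How often such an estimate holds was counted on some computed cases of the class; for further cases it may hold less often.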